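In `O=C(C1CC[C:6](=[O+:7][O-:5])CC1)C(F)(F)F>>O=C(C1CC[C:6]2(CC1)[O:7][O:5]2)C(F)(F)F`, the reacting carbon C6 carries two ring methylene groups and a double bond to O7, and O7 is bonded to O5. The step drawn here, read from left to right, is a closure of a carbonyl oxide to a dioxirane. The left-hand molecule is built on a six-membered carbon ring, and one ring carbon bears a trifluoroacetyl group, a ketone carbonyl joined to a carbon with three fluorine atoms. Two methylene groups lie between that ring carbon and C6 on either side. In the carbonyl oxide, O7 bears a formal positive charge and O5 a formal negative charge, and O5 has no bond to carbon. On the right stands the dioxirane, in which neither oxygen carries a formal charge. The new bond is C6-O5. C6-O7 drops to a single bond. No pair of atoms loses its bond altogether. The product holds a three-membered ring of one carbon and two oxygen atoms, and that carbon is also a member of the six-membered ring, so the two rings share one atom. C6 has four neighbours in the product, each joined by a single bond. Reaction energies are differences between the reactant and the product, each at its lowest located minimum; the comparison is of electronic energies in the gas phase; the two levels differ in how the energy is computed, not in the structures: the geometries are those of B3LYP-D3(BJ)/def2-SVP. This step's reaction energy reads -28.1 kcal/mol at M06-2X/def2-TZVP and -26.6 kcal/mol at ωB97M-V/def2-TZVP: the reaction energy shifts by +1.5 kcal/mol. For this class (32 counted steps), the median shift is +1.3 kcal/mol, with eight of ten between +1.0 kcal/mol and +1.4 kcal/mol; not among those counted, this step lies over that span. As to a further step of the class, add 1.3 kcal/mol to its reaction energy at M06-2X/def2-TZVP to estimate the one at ωB97M-V/def2-TZVP, give or take 0.3 kcal/mol, that span's farthest reach from its median; that margin is on the change of level alone. This step by the rule: -28.1 kcal/mol plus 1.3 kcal/mol comes to -26.8 kcal/mol; the calculation at ωB97M-V/def2-TZVP has -26.6 kcal/mol; the difference, 0.2 kcal/mol, is inside the margin; if the 1.3 kcal/mol is left out, the gap comes to 1.5 kcal/mol; since the margin is the span's longer side, a step beyond the end nearer the median can still lie inside it.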